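Exam question: for the step `Br[C:8]#[N+:3][O-:4].c1coc([C:1]2=[CH:2]CCCC2)n1>>Br[C:8]1=[N:3][O:4][C@H:2]2CCCC[C@@:1]12c1ncco1`, how far does the barrier differ from level to level when all levels use the geometries of one optimisation?

The ring in which the bonds change has five atoms at the saddle point: C8, N3, O4, C2 and C1. In `[O-:4][N+:3]#[C:8]Br`, C8 carries the bromine, and C8 and O4 are the two ends of the chain of C8, N3 and O4. In `[CH:2]1=[C:1](c2ncco2)CCCC1`, C1 and C2 are the two carbons of the double bond in the six-membered carbon ring; C1 carries the five-membered ring with oxygen and nitrogen, and C2 carries a hydrogen. Two bonds form, C8-C1 and O4-C2. C1-C2 drops to a single bond, and C8-N3, drawn triple on the left, is drawn double on the right. In the product, C1 and C2 belong both to the new five-membered ring and to the six-membered carbon ring, and the bromine remains on C8. The step drawn here, read from left to right, is a 1,3-dipolar cycloaddition of a nitrile oxide to an alkene.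

The saddle point and the minima on both sides were optimised at B3LYP-D3(BJ)/def2-SVP in the gas phase; each other level is a single point on those geometries. What does going from that level to each other level do to the barrier? What barrier and what reaction energy does each level give? Here the level is B3LYP-D3(BJ)/def2-SVP in the gas phase, energies are told in electronic energy and a barrier is measured from the separated molecules, save where something else is named.

The levels are taken by name, one functional after another, and one basis set after another within a functional. For the first single point, with B3LYP-D3(BJ)/def2-SVP as the reference, M06-2X/6-31G(d)//B3LYP-D3(BJ)/def2-SVP gives a barrier, counted from the separated molecules, that is 4.5 kcal/mol higher, in electronic energy in the gas phase. Keeping that functional and changing the basis set, with B3LYP-D3(BJ)/def2-SVP as the reference, M06-2X/def2-TZVP//B3LYP-D3(BJ)/def2-SVP gives a barrier, counted from the separated molecules, that is 8.9 kcal/mol higher, in electronic energy in the gas phase. Next in the order of names, with B3LYP-D3(BJ)/def2-SVP as the reference, PBE0-D3(BJ)/def2-TZVP//B3LYP-D3(BJ)/def2-SVP gives a barrier, counted from the separated molecules, that is 3.8 kcal/mol higher, in electronic energy in the gas phase. The last functional comes with two basis sets. For the first of them, with B3LYP-D3(BJ)/def2-SVP as the reference, ωB97X-D/def2-SVP//B3LYP-D3(BJ)/def2-SVP gives a barrier, counted from the separated molecules, that is 4.9 kcal/mol higher, in electronic energy in the gas phase. For the second, with B3LYP-D3(BJ)/def2-SVP as the reference, ωB97X-D/def2-TZVP//B3LYP-D3(BJ)/def2-SVP gives a barrier, counted from the separated molecules, that is 8.1 kcal/mol higher, in electronic energy in the gas phase.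

Now the barriers themselves, in the same order of levels, beginning with the level of the geometries. The barrier in electronic energy above the separated molecules in the gas phase, always with the saddle point and the minima on both sides as optimised at B3LYP-D3(BJ)/def2-SVP, comes to 8.3 kcal/mol at B3LYP-D3(BJ)/def2-SVP, 12.8 kcal/mol at M06-2X/6-31G(d), 17.2 kcal/mol at M06-2X/def2-TZVP, 12.1 kcal/mol at PBE0-D3(BJ)/def2-TZVP, 13.2 kcal/mol at ωB97X-D/def2-SVP and 16.4 kcal/mol at ωB97X-D/def2-TZVP.

Last comes the energy of the whole step from `[O-][N+]#CBr` and `C1=C(c2ncco2)CCCC1` to `BrC1=NO[C@H]2CCCC[C@@]12c1ncco1`, again in the same order. The geometry's own level gives a -46.1 kcal/mol reaction energy at B3LYP-D3(BJ)/def2-SVP in the gas phase, in electronic energy, between the separate, relaxed molecules of the two sides. The first single point shows a -57.8 kcal/mol reaction energy at M06-2X/6-31G(d)//B3LYP-D3(BJ)/def2-SVP in the gas phase, in electronic energy, between the separate, relaxed molecules of the two sides, and the second shows a -49.4 kcal/mol reaction energy at M06-2X/def2-TZVP//B3LYP-D3(BJ)/def2-SVP in the gas phase, in electronic energy, between the separate, relaxed molecules of the two sides. The third shows a -49.5 kcal/mol reaction energy at PBE0-D3(BJ)/def2-TZVP//B3LYP-D3(BJ)/def2-SVP in the gas phase, in electronic energy, between the separate, relaxed molecules of the two sides. The fourth and the fifth show a -52.7 kcal/mol reaction energy at ωB97X-D/def2-SVP//B3LYP-D3(BJ)/def2-SVP in the gas phase, in electronic energy, between the separate, relaxed molecules of the two sides and a -48.4 kcal/mol reaction energy at ωB97X-D/def2-TZVP//B3LYP-D3(BJ)/def2-SVP in the gas phase, in electronic energy, between the separate, relaxed molecules of the two sides.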